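Start with what sits on the reacting atoms, and read it off this drawing: `O=C1CC[N+:7](=[CH2:6])[N-:2]1.c1cc([C:1]#[CH:5])ccn1>>O=C1CC[N:7]2[CH2:6][CH:5]=[C:1](c3ccncc3)[N:2]12`. The step drawn here, read from left to right, is a 1,3-dipolar cycloaddition of an azomethine imine to an alkyne.

What do you see on the left? The first molecule is built on a five-membered ring of two nitrogens and three carbons. N7 carries the formal plus charge and a double bond to C6, a methylene end outside the ring. N2 carries the formal minus charge, and you find it bonded to N7 and to a ring carbonyl carbon. And the second molecule? It is a pyridine with an ethynyl group on the ring carbon opposite the ring nitrogen. C1 is the alkyne carbon bonded to that pyridine ring; C5 is the terminal alkyne carbon and bears one hydrogen.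

Now turn to the right side. What is the product? It is one neutral molecule with two five-membered rings sharing a nitrogen-nitrogen bond, and with a pyridine ring as a substituent. Which bonds are new? C6-C5 forms, joining the methylene end to the terminal alkyne carbon, and N2-C1 forms, joining the anionic nitrogen to the carbon that bears the pyridine ring. Which are gone? You find no bond lost outright between any two atoms. C6-N7 drops to a single bond, and the triple bond C5-C1 is drawn as a double bond on the product side. The new ring runs N7, C6, C5, C1, N2, and closes back on N7.

All energies are electronic energies in the gas phase; each reaction energy is taken between the separate, relaxed molecules of the two sides; one set of geometries, optimised at B3LYP-D3(BJ)/def2-SVP, serves both levels. From B3LYP-D3(BJ)/def2-SVP to B3LYP-D3(BJ)/def2-TZVP this step's reaction energy goes from -60.2 kcal/mol to -50.6 kcal/mol; the shift is +9.6 kcal/mol. Over 448 counted steps of this class, shifts run from +8.2 kcal/mol to +10.2 kcal/mol in eight cases of ten, with a median of +9.2 kcal/mol; among those counted, this step lies inside that span. For a further step in this class, the reaction energy at B3LYP-D3(BJ)/def2-TZVP is estimated as the one at B3LYP-D3(BJ)/def2-SVP plus 9.2 kcal/mol; 1.0 kcal/mol is the margin (how far that span reaches from its median); the margin tells how well the one level can stand in for the other in this class, not how accurate either is. On this step: -60.2 kcal/mol plus 9.2 kcal/mol gives -51.0 kcal/mol, against -50.6 kcal/mol at B3LYP-D3(BJ)/def2-TZVP; the difference, 0.4 kcal/mol, is inside the margin; taken over unchanged, the value at B3LYP-D3(BJ)/def2-SVP would lie 9.6 kcal/mol from the one at B3LYP-D3(BJ)/def2-TZVP.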